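I start with what the forecaster could see. It had the two drawn molecules, the bonds that change, the method and the question. It had no energy, no length, no bond order from any calculation.

Let me set the pieces down for myself. Partner A is `[CH:6]#[N+:1][CH2-:7]`, which bears N1, C6 and C7, and partner B is `C[C:4](C)=[CH:2]C#N`, which bears C2 and C4. The whole step is `[CH:6]#[N+:1][CH2-:7].C[C:4](C)=[CH:2]C#N>>C[C:4]1(C)[CH2:7][N:1]=[CH:6][C@@H:2]1C#N`. Two bonds form, C6-C2 and C7-C4. A five-membered ring with one nitrogen atom closes. The cyano group stands on C2. Two methyl groups stand on C4. That is all the drawing tells me.

Now the forecaster's line of thought. The forecaster reasoned that the highest occupied orbital of the three-atom partner would sit mainly on its methylene carbon, which is probably mistaken, since in this nitrile ylide that orbital is usually taken to be larger on the other carbon, C6. It reasoned that the cyano group would put the biggest lobe of the alkene's empty orbital on the carbon bearing the two methyl groups. The forecaster concluded that this pairing should make the bond at the methylene end the shorter of the two at the saddle point. It thought the two methyl groups would hamper the approach there, and it expected them to slow the step. The other new bond was expected to stay somewhat longer. On the barrier, the forecaster argued that a high-energy dipole meeting an activated alkene should need only a low climb. It expected the cost of organising the two partners and the penalty from the methyl groups to add to that climb. On the look of the saddle point, the forecaster reasoned that making two sigma bonds should release a great deal of energy. It therefore expected both new bonds to be long there, with the partners only slightly bent.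

I turn to the calculation, geometry before anything else. I take the bond at the cyano-bearing carbon. The optimised saddle point has C6-C2 at 2.46 Å at the transition state. On that distance, the forecast of 2.45 Å for C6-C2 came out 0.01 Å too short, which counts as a hit. Next the bond at the methylene end. Here the structure shows C7-C4 at 2.36 Å. The forecast of 2.30 Å for C7-C4 came out 0.06 Å too short, which counts as a hit.

How far have the bonds come? I need a convention for that: the charges are IAO charges and the bond orders are of Wiberg's kind, in the IAO basis, at B3LYP-D3(BJ)/def2-SVP. In those terms C6-C2 has made 22% of its change in bond order at the transition state, and C7-C4 has made 29% of its change in bond order. I also note that on average the two forming bonds stand at 26% of their change in bond order. The path itself is simple: along the path the bonds change in one stage. As for where the saddle point lies, the blind forecast that the transition state would be early holds: the transition state is early.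

What do the partners pay to reach this geometry? Energies need their own convention: unless something else is named, an energy here is a free energy (harmonic, 1 M) at ωB97M-V/def2-TZVP on geometries from B3LYP-D3(BJ)/def2-SVP in the gas phase, and a barrier is counted from the complex of the two partners. Bending the three-atom partner costs an electronic distortion energy of partner A of 12.6 kcal/mol at B3LYP-D3(BJ)/def2-SVP in the gas phase. The alkene pays an electronic distortion energy of partner B of 7.7 kcal/mol at B3LYP-D3(BJ)/def2-SVP in the gas phase. Against these stands an electronic interaction energy of -14.2 kcal/mol between the two distorted partners at the transition state at B3LYP-D3(BJ)/def2-SVP in the gas phase. I keep those as they are and move on.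

What lies at the far end of the path? The ring closure comes with a reaction energy of -53.7 kcal/mol in free energy (harmonic, 1 M) between the minima at the two ends of the path at ωB97M-V/def2-TZVP//B3LYP-D3(BJ)/def2-SVP in the gas phase.

Now the height of the climb, which is the question I care about. The calculation finds a barrier in free energy (harmonic, 1 M) above the complex of the two partners at ωB97M-V/def2-TZVP//B3LYP-D3(BJ)/def2-SVP in the gas phase that comes to 18.3 kcal/mol. Set against that number, the blind forecast of 11.0 kcal/mol for the barrier in free energy (harmonic, 1 M) above the complex of the two partners at ωB97M-V/def2-TZVP//B3LYP-D3(BJ)/def2-SVP in the gas phase came out 7.3 kcal/mol too low.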